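Start with the substrate, `O=[N:3][N:6]1[CH2:2][C@H:1]1C1CC1`. Its core is a three-membered ring of N6, C1 and C2. The nitroso group sits on the ring nitrogen N6, joined through N3, and N3 keeps its oxygen on both sides of the arrow. C2 is a plain methylene carbon, with only hydrogens on it. C1 carries one hydrogen and a cyclopropyl group, so the two ring carbons differ, and the two ring bonds to N6 differ with them. C1 is drawn as a stereocentre on the left; on the right it is an alkene carbon.

The whole step, as drawn, is `O=[N:3][N:6]1[CH2:2][C@H:1]1C1CC1>>O=[N+:3]=[N-:6].C1CC1[CH:1]=[CH2:2]`. The step drawn here, read from left to right, is a cheletropic loss of nitrous oxide from an N-nitrosoaziridine.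

Now read the two sides against each other. C2-N6 breaks and C1-N6 breaks, which takes N6 out of the ring and leaves it bonded to N3 alone. N3 and N6 leave with the oxygen as `[N-:6]=[N+:3]=O`. C2-C1 rises to a double bond, and N6-N3 gains double-bond character. The cyclopropyl ring stands intact on both sides, still on C1, in the alkene `[CH2:2]=[CH:1]C1CC1`, where C2 is the terminal methylene carbon.

A word on the numbers. The bond orders are of Wiberg's kind, in the IAO basis and the charges are IAO charges. What follows is electronic energy at B3LYP-D3(BJ)/def2-SVP in the gas phase wherever nothing else is named, with each barrier counted from the minimum at the reactant end of the path.

The bonds to watch are C1-N6, at the carbon with the cyclopropyl group, and C2-N6, at the methylene carbon. 25% into the stretch of the path in which the bonds change, the electronic energy at B3LYP-D3(BJ)/def2-SVP in the gas phase stands at 13.5 kcal/mol above the minimum at the reactant end of the path; C2-N6 is 1.48 Å long (bond order 0.91), C1-N6 is 1.62 Å long (0.78).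

Where does the transition state lie? The transition state comes at 51% of the stretch of the path in which the bonds change. For the cost of getting there, the calculation gives a barrier of 19.7 kcal/mol in electronic energy above the minimum at the reactant end of the path at B3LYP-D3(BJ)/def2-SVP in the gas phase, beside a barrier of 23.2 kcal/mol in electronic energy above the minimum at the reactant end of the path at ωB97M-V/def2-TZVP//B3LYP-D3(BJ)/def2-SVP in the gas phase.

How far have the two breaking bonds moved at that stage? The two breaking bonds have made 37% of their change in bond order at the transition state, on average: by that measure (under 40% early, over 60% late) it is early; where it lies on the way, in per cent of the stretch, is another measure.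

And do C1-N6 and C2-N6 change together or one after the other? Along the path C1-N6 changes before C2-N6. Along the path the bonds change in one stage.

The bonds to read at the saddle point are again C1-N6 and C2-N6. 51% into the stretch of the path in which the bonds change, the electronic energy at B3LYP-D3(BJ)/def2-SVP in the gas phase stands at 19.7 kcal/mol above the minimum at the reactant end of the path; C2-N6 is 1.56 Å long (bond order 0.80), C1-N6 is 2.03 Å long (0.39). The point at 51% of that stretch is not the path's end: its energy stands 48.3 kcal/mol above the minimum at the product end of the path. The step has a reaction energy in electronic energy between the minima at the two ends of the path at B3LYP-D3(BJ)/def2-SVP in the gas phase that comes to -28.6 kcal/mol.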